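In `N#Cc1ccc(-c2ccc[n:2][c:5]2[N:6]=[N+:3]=[N-:1])cc1` the azide chain N6, N3, N1 stands on C5 through N6. C5 is bonded on one side to the ring nitrogen N2, and on the other to the ring carbon that carries the cyanophenyl group. The whole step as drawn is `N#Cc1ccc(-c2ccc[n:2][c:5]2[N:6]=[N+:3]=[N-:1])cc1>>N#Cc1ccc(-c2ccc[n:2]3[c:5]2[n:6][n:3][n:1]3)cc1`. As drawn, from left to right, this step is an azide-tetrazole ring closure. The one bond drawn as new is N2-N1. The product carries a five-membered ring fused to the pyridine ring.

The forecaster reasoned that the barrier would come mainly from bending the linear azide chain into the ring. A further cost was expected in the pyridine ring, where N2 would become a bridgehead nitrogen. The forecaster assumed that the lowest minimum would be the rotamer with the azide turned away from N2, and that this would add to the barrier counted from that minimum. The forecaster argued that the new ring and the new bond should outweigh the lost azide bonding and the lost lone pair on N2, and that the closure should therefore run downhill. The cyanophenyl group was thought to draw on that lone pair and slightly disfavour the closed form, though the forecaster judged the effect small across the twisted link.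

Unless something else is named, an energy here is an electronic energy at ωB97M-V/def2-TZVP on geometries from B3LYP-D3(BJ)/def2-SVP in the gas phase, and a barrier is counted from the reactant at its lowest located minimum. The calculation gives this closure a 19.7 kcal/mol barrier in electronic energy above the reactant at its lowest located minimum at ωB97M-V/def2-TZVP//B3LYP-D3(BJ)/def2-SVP in the gas phase. The blind forecast of 22.0 kcal/mol for the barrier in electronic energy above the reactant at its lowest located minimum at ωB97M-V/def2-TZVP//B3LYP-D3(BJ)/def2-SVP in the gas phase came out 2.3 kcal/mol too high.

Zero-point energy comes first, and the step then shows a 19.2 kcal/mol barrier in electronic energy with zero-point energy above the reactant at its lowest located minimum at ωB97M-V/def2-TZVP//B3LYP-D3(BJ)/def2-SVP in the gas phase. Enthalpy comes next with an 18.6 kcal/mol barrier in enthalpy above the reactant at its lowest located minimum at ωB97M-V/def2-TZVP//B3LYP-D3(BJ)/def2-SVP in the gas phase. On the geometry's own level, going from electronic energy to enthalpy at B3LYP-D3(BJ)/def2-SVP in the gas phase lowers the barrier, counted from the reactant at its lowest located minimum, by 1.1 kcal/mol. Free energy brings a 20.1 kcal/mol barrier in free energy (harmonic, 1 atm) above the reactant at its lowest located minimum at ωB97M-V/def2-TZVP//B3LYP-D3(BJ)/def2-SVP in the gas phase. The treatment of low modes gives a 19.9 kcal/mol barrier in free energy (low modes after Grimme, 1 atm) above the reactant at its lowest located minimum at ωB97M-V/def2-TZVP//B3LYP-D3(BJ)/def2-SVP in the gas phase. The standard state of a free energy for dissolved species is the reference concentration at which every species is taken to stand, in place of a reference pressure of gas. With that reference the calculation arrives at a 20.1 kcal/mol barrier in free energy (harmonic, 1 M) above the reactant at its lowest located minimum at ωB97M-V/def2-TZVP//B3LYP-D3(BJ)/def2-SVP in the gas phase. Its low-mode partner is a 19.9 kcal/mol barrier in free energy (low modes after Grimme, 1 M) above the reactant at its lowest located minimum at ωB97M-V/def2-TZVP//B3LYP-D3(BJ)/def2-SVP in the gas phase.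

The same geometries can be taken through other levels, and the barrier in electronic energy above the reactant at its lowest located minimum in the gas phase, always with the saddle point and the minima on both sides as optimised at B3LYP-D3(BJ)/def2-SVP, comes to 19.5 kcal/mol at B3LYP-D3(BJ)/def2-SVP, 17.6 kcal/mol at B3LYP/6-31G(d), 17.0 kcal/mol at B3LYP-D3(BJ)/6-31G(d), 21.1 kcal/mol at ωB97X-D/def2-SVP and 19.7 kcal/mol at ωB97M-V/def2-TZVP. Taking those levels one at a time, set against B3LYP-D3(BJ)/def2-SVP, B3LYP/6-31G(d)//B3LYP-D3(BJ)/def2-SVP lowers the barrier, counted from the reactant at its lowest located minimum, by 1.9 kcal/mol, both in electronic energy in the gas phase. Next, set against B3LYP-D3(BJ)/def2-SVP, B3LYP-D3(BJ)/6-31G(d)//B3LYP-D3(BJ)/def2-SVP lowers the barrier, counted from the reactant at its lowest located minimum, by 2.5 kcal/mol, both in electronic energy in the gas phase. Finally, set against B3LYP-D3(BJ)/def2-SVP, ωB97X-D/def2-SVP//B3LYP-D3(BJ)/def2-SVP raises the barrier, counted from the reactant at its lowest located minimum, by 1.7 kcal/mol, both in electronic energy in the gas phase.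

What remains is where the step leads. The closure shows a -0.9 kcal/mol reaction energy in electronic energy between the minima at the two ends of the path at B3LYP-D3(BJ)/def2-SVP in the gas phase. It also shows a -5.4 kcal/mol reaction energy in electronic energy between the minima at the two ends of the path at ωB97M-V/def2-TZVP//B3LYP-D3(BJ)/def2-SVP in the gas phase. The two sides show a -5.4 kcal/mol reaction energy in electronic energy between the separate, relaxed molecules of the two sides at ωB97M-V/def2-TZVP//B3LYP-D3(BJ)/def2-SVP in the gas phase. The blind forecast of -4.0 kcal/mol for the reaction energy in electronic energy between the separate, relaxed molecules of the two sides at ωB97M-V/def2-TZVP//B3LYP-D3(BJ)/def2-SVP in the gas phase came out 1.4 kcal/mol too high, which counts as a hit.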